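What bonds have to be made and broken in `CC[S@@:1](=O)[O:4][CH2:2][C:6]#[C:3]c1cccc(F)c1>>CC[S:1](=O)(=[O:4])[C:3](c1cccc(F)c1)=[C:6]=[CH2:2]`, and how far does its barrier depend on the calculation?

C3-S1 is the bond to make, and C2-O4 is the bond to break. The step drawn here, read from left to right, is a [2,3] rearrangement of a propargyl sulfinate to an allenyl sulfone.

Look at the reactant from the sulfur end. S1 carries an ethyl group, a doubly bonded oxygen and the singly bonded O4, and the drawing gives it a defined configuration. O4 links S1 to the methylene carbon C2. C2 is bonded to C6, and C6 is joined to C3 by a triple bond. C3 holds a phenyl ring whose fluorine stands meta to that carbon. At the saddle point the reacting atoms S1, O4, C2, C6 and C3 form a ring of five atoms.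

The product has the new bond C3-S1, which joins S1 directly to C3. O4 has lost C2, and O4-S1 rises to a double bond. S1 now bears two doubly bonded oxygens, the ethyl group and C3, and it is drawn with no stereo mark. C6-C2 rises to a double bond, and C3-C6 drops from a triple to a double bond. The allene runs C3, C6, C2: C2 is a terminal methylene, and C3 bears the sulfone sulfur and the aryl ring.

Both barriers are electronic energies in the gas phase, counted from the reactant at its lowest located minimum, on geometries from B3LYP-D3(BJ)/def2-SVP. This step's barrier reads 33.6 kcal/mol at B3LYP-D3(BJ)/def2-SVP and 27.6 kcal/mol at ωB97M-V/def2-TZVP, a move by -6.0 kcal/mol. In its class 85 steps are computed alike, median move -4.6 kcal/mol; eight of ten of those steps lie between -6.4 kcal/mol and +0.5 kcal/mol: this step lies inside that span. In size the class's median move, -4.6 kcal/mol, stays under the allowance, so the allowance matters more; the ωB97M-V/def2-TZVP barrier of a next step computed alike is estimated from its B3LYP-D3(BJ)/def2-SVP barrier by adding the class's median, and 5.1 kcal/mol is the allowance: of the steps counted, eight of ten or more bear that out. This step's own barriers, 33.6 kcal/mol at B3LYP-D3(BJ)/def2-SVP and 27.6 kcal/mol at ωB97M-V/def2-TZVP, differ by 6.0 kcal/mol; the sum with the median is 29.0 kcal/mol, 1.4 kcal/mol the distance left: within the allowance. The 85 steps counted do not include this step.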